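`[CH:3]1([CH2:6][CH2:4][CH2:1][CH2:2][CH2:7]1)[c:5]1c(c2c(s1)nccc2)C1=NCCN1`

The cyclohexane ring C3-C6-C4-C1-C2-C7 is the part that moves in this molecule: `[CH:3]1([CH2:6][CH2:4][CH2:1][CH2:2][CH2:7]1)[c:5]1c(c2c(s1)nccc2)C1=NCCN1`. The step is a cyclohexane ring passing out of its chair. Ring carbon C3 bears a single hydrogen and is bonded to C5 of a thiophene ring, and every other ring carbon bears only hydrogens. The source of the energies and geometries is a neural network potential, OrbMol v2. The thiophene is fused to a pyridine ring, and the carbon beside C5 carries an imidazoline ring, attached through the carbon between its nitrogens. The whole aromatic unit therefore hangs from the cyclohexane at C3 alone. No bond forms or breaks, and start and end share one drawing. The drawing leaves several questions open. Does C5 sit axial or equatorial on C3 at the start? What shape does the ring take at the end? How does its pucker change along the path? How high does the barrier lie, how far above the start does the end lie, and what does the return cost? C5 on C3 is equatorial in the starting chair. A chair lies at the start and a twist-boat at the end. The potential imitates ωB97M-V/def2-TZVPD. The total pucker of the ring goes from 0.58 Å in the chair to 0.59 Å in the transition structure and to 0.80 Å in the twist-boat. Gas-phase electronic energy is meant, measured from the starting minimum. The motion out of the chair carries a barrier of 11.4 kcal/mol. The path was followed from one initial conformer. The end lies 5.6 kcal/mol above the start. From the twist-boat, the path has a return barrier of 5.8 kcal/mol. This is the first leg of a ring inversion; the way on to the other chair was not computed.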